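How high is the barrier for the step `C[C:1]1=[C:5](C)[C@H:4](F)[C:3]1=O>>C[C:1](/[C:5](C)=[CH:4]\F)=[C:3]=O`, and what does its transition state look like?

The forecaster thought at once of the fluorine on C4. Before we follow that thought, let us read the drawing slowly, because you can do this part yourself. The reactant is a four-membered ring with a carbonyl group and one ring double bond. The ring atoms are C1, C3, C4 and C5. C1 and C5 carry a methyl group each and are joined by the double bond. C3 is the carbonyl carbon, and C4 bears the hydrogen and the fluorine. In the product the ring is gone: C3-C4 breaks, C3-C1 rises to a double bond, C5-C4 rises to a double bond, and C1-C5 drops to a single bond. The step drawn here, read from left to right, is an electrocyclic ring opening of a cyclobutenone to a vinylketene.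

Now back to the fluorine. The forecaster reasoned that a fluorine on the breaking carbon would strongly prefer to rotate outward. It reasoned that the lone pairs of the fluorine would interact favourably with the breaking bond in that direction, and that an inward turn would bring a repulsive contact with the forming ketene pi system. The forecaster mistakenly inferred that the product as drawn would come from the outward turn, when in fact that product has the fluorine cis to C1 and so comes from the inward turn. On that mistaken premise, it expected the fluorine to lower the barrier noticeably relative to the ring without it. The forecaster thought the two methyl groups would push the barrier modestly upward, but it judged them not to be decisive. The forecaster concluded that the barrier would be set mainly by the fluorine.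

For the geometry the forecaster pictured a transition state with the ring partly twisted and the new pi bonds not yet well formed. It reasoned that C3-C4 would have stretched by a fixed share of its resting length at that point. The forecaster concluded that the transition state would lie central in both bond length and torsion.

Now we can open the calculation and take your questions one at a time. What follows is electronic energy at ωB97M-V/def2-TZVP on geometries from B3LYP-D3(BJ)/def2-SVP in the gas phase wherever nothing else is named, with each barrier counted from the reactant at its lowest located minimum. How high, then? The step has a barrier of 40.4 kcal/mol in electronic energy above the reactant at its lowest located minimum at ωB97M-V/def2-TZVP//B3LYP-D3(BJ)/def2-SVP in the gas phase. The blind forecast of 24.0 kcal/mol for the barrier in electronic energy above the reactant at its lowest located minimum at ωB97M-V/def2-TZVP//B3LYP-D3(BJ)/def2-SVP in the gas phase was 16.4 kcal/mol too low. The two ends of the step are separated by a reaction energy of 5.9 kcal/mol in electronic energy between the separate, relaxed molecules of the two sides at ωB97M-V/def2-TZVP//B3LYP-D3(BJ)/def2-SVP in the gas phase. Between them, the path has a single stage.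

Next, the length of the breaking bond. In the optimised structures we find C3-C4 measuring 1.56 Å at the reactant end of the path, and then C3-C4 measuring 2.13 Å at the transition state. The forecast of 2.12 Å for C3-C4 was 0.01 Å too short, which counts as a hit.

To say how far the bonds have come, we need a convention: the bond orders are of Wiberg's kind, in the IAO basis and the charges are IAO charges, at B3LYP-D3(BJ)/def2-SVP. The carbonyl carbon appears as C3 with a charge of 0.35 e at the reactant end of the path and C3 with a charge of 0.38 e at the transition state. The fluorine-bearing carbon appears as C4 with a charge of 0.12 e at the reactant end of the path and C4 with a charge of 0.05 e at the transition state. Across the breaking bond you can read a C3-C4 bond order of 0.39, and C3-C4 has made 61% of its change in bond order. The three other bonds stand at a C3-C1 bond order of 1.34, a C5-C4 bond order of 1.32 and a C1-C5 bond order of 1.32. As for the look of the transition state, the blind forecast that the transition state would be central does not hold: this is a late transition state.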